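Let us look at the groups around the reacting atoms in `CC(C)(C)/[CH:5]=[CH:1]/[CH2:9][SiH3:6]>>CC(C)(C)[C@H:5]([CH:1]=[CH2:9])[SiH3:6]`: on the left, C5 carries the tert-butyl group and shares the double bond with C1, and C1 is joined to the methylene carbon C9, which carries the silyl group through Si6. On the right, Si6 is bonded to C5, which still holds the tert-butyl group, and C1 and C9 make up a terminal vinyl group.

As drawn, from left to right, this step is a 1,3-silyl shift of an allylsilane.

So Si6-C5 forms and Si6-C9 breaks, C1-C5 drops to a single bond, and C9-C1 rises to a double bond.

We have three things to ask. How high is the saddle point between these two structures? When we say "the barrier", which of the several numbers for that one saddle point do we mean? And where does the step end?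

Let us settle our terms first: the level is ωB97M-V/def2-TZVP//B3LYP-D3(BJ)/def2-SVP in the gas phase, the energies are given in electronic energy and a barrier is counted from the reactant at its lowest located minimum, unless something else is named. The calculation gives a barrier of 49.6 kcal/mol at ωB97M-V/def2-TZVP//B3LYP-D3(BJ)/def2-SVP in the gas phase, in electronic energy, above the reactant at its lowest located minimum.

That is our starting entry, and now we go through the kinds of energy one at a time. Next on the board comes the zero-point term, and we write a barrier of 48.6 kcal/mol at ωB97M-V/def2-TZVP//B3LYP-D3(BJ)/def2-SVP in the gas phase, in electronic energy with zero-point energy, above the reactant at its lowest located minimum. For enthalpy we note a barrier of 48.1 kcal/mol at ωB97M-V/def2-TZVP//B3LYP-D3(BJ)/def2-SVP in the gas phase, in enthalpy, above the reactant at its lowest located minimum. At B3LYP-D3(BJ)/def2-SVP in the gas phase, enthalpy in place of electronic energy lowers the barrier, counted from the reactant at its lowest located minimum, by 1.5 kcal/mol.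

Free energy comes next, in its plain harmonic form, with a barrier of 50.2 kcal/mol at ωB97M-V/def2-TZVP//B3LYP-D3(BJ)/def2-SVP in the gas phase, in free energy (harmonic, 1 atm), above the reactant at its lowest located minimum. At B3LYP-D3(BJ)/def2-SVP in the gas phase, free energy (harmonic, 1 atm) in place of electronic energy moves the barrier, counted from the reactant at its lowest located minimum, by 0.6 kcal/mol: the two values count as about the same.

The treatment of low modes after Grimme gives each vibration an entropy between that of a harmonic oscillator and that of a free rotor, closer to the rotor the softer the vibration, while zero-point energy and enthalpy stay harmonic. With that treatment we write a barrier of 49.6 kcal/mol at ωB97M-V/def2-TZVP//B3LYP-D3(BJ)/def2-SVP in the gas phase, in free energy (low modes after Grimme, 1 atm), above the reactant at its lowest located minimum.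

Last comes the standard state. The harmonic entry now reads as a barrier of 50.2 kcal/mol at ωB97M-V/def2-TZVP//B3LYP-D3(BJ)/def2-SVP in the gas phase, in free energy (harmonic, 1 M), above the reactant at its lowest located minimum. Its partner with the low modes treated after Grimme is a barrier of 49.6 kcal/mol at ωB97M-V/def2-TZVP//B3LYP-D3(BJ)/def2-SVP in the gas phase, in free energy (low modes after Grimme, 1 M), above the reactant at its lowest located minimum.

Now, where does the step lead? The calculation finds a 3.9 kcal/mol reaction energy at ωB97M-V/def2-TZVP//B3LYP-D3(BJ)/def2-SVP in the gas phase, in electronic energy, between the minima at the two ends of the path. The path also shows a 4.2 kcal/mol reaction energy at B3LYP-D3(BJ)/def2-SVP in the gas phase, in electronic energy, between the minima at the two ends of the path.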